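Look first at what sits on the reacting carbons. In `CC(C)/[CH:3]=[CH:9]/[N+](=O)[O-]` the double bond runs between C3 and C9. C3 carries the isopropyl group and one hydrogen, C9 carries the nitro group and one hydrogen, and the two groups stand trans across that double bond. In `o1[cH:8][cH:1][cH:4][cH:5]1` the ring holds four carbons and one oxygen. C8 and C5 are the two carbons joined to the oxygen, and each of them bears a hydrogen. C1 and C4 are the two carbons that link them on the far side of the ring. The ring carries no substituent, so everything that tells one end of the reaction from the other sits on the nitro compound.

Reading across to the product, two new bonds are needed. C8-C3 forms, joining a carbon next to the ring oxygen to the carbon with the isopropyl group. C5-C9 forms, joining the other carbon next to the oxygen to the carbon with the nitro group. C3-C9 drops to a single bond. C8-C1 and C4-C5 drop to single bonds, and C1-C4 rises to a double bond. The oxygen stays bonded to C8 and C5 and ends up as a bridge in the product.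

Both paths make and change exactly these bonds, and at each transition state the reacting atoms form a ring of six atoms. What separates the paths is their name: the exo path leads to `CC(C)[C@@H]1[C@@H]([N+](=O)[O-])[C@@H]2C=C[C@H]1O2` and the endo path to `CC(C)[C@@H]1[C@@H]([N+](=O)[O-])[C@H]2C=C[C@@H]1O2`. These two products have the same connections and differ in their drawn stereocentres.

The forecaster reasoned that the endo path would bring the nitro group close to the diene and would draw extra orbital overlap from that contact. It reasoned that the exo path would give up this overlap and would push the branched isopropyl group into the tight spot under the ring. The forecaster judged that both effects would point the same way. The forecaster expected that the endo path would have the lower barrier.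

The level is ωB97M-V/def2-TZVP//B3LYP-D3(BJ)/def2-SVP in the gas phase and the energies are given in electronic energy, unless something else is named; a barrier is counted from the separated molecules. On the barriers, the blind forecast that the endo path would have the lower barrier does not hold: the barrier in electronic energy above the separated molecules at ωB97M-V/def2-TZVP//B3LYP-D3(BJ)/def2-SVP in the gas phase on the exo path, 19.3 kcal/mol, and that on the endo path, 18.7 kcal/mol, are about the same. The barrier in electronic energy above the separated molecules at ωB97M-V/def2-TZVP//B3LYP-D3(BJ)/def2-SVP in the gas phase of the endo path and that of the exo path lie 0.6 kcal/mol apart, which counts as about the same. The endo path and the exo path lie too close to name a winner.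

Now to the bonds themselves at the two saddle points. Here by bond order is meant the Wiberg bond order in the IAO basis, by charge the IAO charge, at B3LYP-D3(BJ)/def2-SVP. The transition state is central in both paths. Which of the two new bonds has moved on further? C8-C3 is further along than C5-C9 at the exo transition state, and at the endo transition state, C8-C3 is further along than C5-C9. How evenly does the pair of new bonds come along on each path? The synchronicity at the exo transition state, 0.80, is larger than that at the endo transition state, 0.74. Set side by side, the two paths are about the same in the mean share of their change in bond order that the two forming bonds have made, the charge on C8, the charge on C5, the charge on C3 and the charge on C9, all at the transition state.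

Then come the two products. The reaction energy in electronic energy between the separate, relaxed molecules of the two sides at ωB97M-V/def2-TZVP//B3LYP-D3(BJ)/def2-SVP in the gas phase on the exo path, -14.3 kcal/mol, and that on the endo path, -14.4 kcal/mol, are about the same.

Last comes the method that supplied the geometries, asked for the same two barriers. The barrier in electronic energy above the separated molecules at B3LYP-D3(BJ)/def2-SVP in the gas phase on the exo path, 16.3 kcal/mol, is higher than that on the endo path, 14.6 kcal/mol.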